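Look first at what sits on the reacting atoms. In the reactant `C=[CH:9][C:2](=[C:3]=N)[OH:5]`, C2 carries three things: the hydroxyl oxygen O5, the vinyl carbon C9, and a double bond to C3. C3 in turn is doubly bonded to a nitrogen that bears one hydrogen, so C2, C3 and that nitrogen make a cumulated chain. Now look at the product, `[H]/N=[C:3](\[C-:2]=[O+:5]/[H])[CH:9]=C`. What has moved? The vinyl group. C9-C3 forms and C2-C9 breaks, so the vinyl group now stands on the imine carbon C3. C2 is left with two neighbours only, C3 and O5, and is drawn with a negative formal charge next to a positive one on O5. The three reacting atoms C2, C3 and C9 form a ring of three atoms at the transition state.

What would you say from the drawings alone? A forecaster who saw only the structures reasoned that a chain with every carbon valence satisfied would be turned into a carbene. It reasoned that the hydroxyl group should make up for this only in part, so the climb was expected to exceed that of ordinary shifts or additions. The forecaster argued that the product should lie high above the reactant, and it concluded that the transition state would be late. The forecaster pictured C9 bridging C2 and C3 at once, so the two bonds were expected to change together. It expected a single stage through one transition state.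

Now walk the path with me. Two conventions before any number. For the energies, barriers are counted from the minimum at the reactant end of the path; unless something else is named they are given in electronic energy, in the gas phase, at B3LYP-D3(BJ)/def2-SVP. For the bonds, by bond order is meant the Wiberg bond order in the IAO basis, by charge the IAO charge.

Stop at the middle of the stretch and look at C9 between its two partners: at 50% of the stretch of the path in which the bonds change the electronic energy at B3LYP-D3(BJ)/def2-SVP in the gas phase is 42.5 kcal/mol above the minimum at the reactant end of the path, with C9-C3 at 1.92 Å (bond order 0.23), C2-C9 at 1.54 Å (0.89). Keep your eye on the same two distances and go on to the top. Where is that top? In the calculation, the transition state lies at 67% of the stretch of the path in which the bonds change. How high is it? The path passes over a 59.6 kcal/mol barrier in electronic energy above the minimum at the reactant end of the path at B3LYP-D3(BJ)/def2-SVP in the gas phase. A single-point energy on the same geometries yields a 58.9 kcal/mol barrier in electronic energy above the minimum at the reactant end of the path at ωB97M-V/def2-TZVP//B3LYP-D3(BJ)/def2-SVP in the gas phase. Regarding that height, the blind forecast of 55.0 kcal/mol for the barrier in electronic energy above the minimum at the reactant end of the path at B3LYP-D3(BJ)/def2-SVP in the gas phase lies 4.6 kcal/mol under the calculated value.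

And the place of the saddle point among the bond changes? The blind forecast that the transition state would be late does not hold: judged by how far the bond changes have come, the transition state is central.

Next, ask about each bond by itself. For the new bond, C9-C3 is half changed at 62% of the stretch of the path in which the bonds change. For the old one, C2-C9 is half changed at 66% of that stretch. Turning to the sequence: the blind forecast that the two bonds would change together along the path is left without a verdict here. The forecast that the path would run in one stage holds: along the path the bonds change in one stage.

Finally go to the product end and look once again at where C9 stands and what the energy is there: at 100% of the stretch of the path in which the bonds change the electronic energy at B3LYP-D3(BJ)/def2-SVP in the gas phase is 44.2 kcal/mol above the minimum at the reactant end of the path, with C9-C3 at 1.50 Å (bond order 0.97), C2-C9 at 2.42 Å (0.04).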